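How far along its path does the saddle point of this step lie, and where does that place the step among the others of its class?

At the reactant end of the path, before any bond has started to change, there is one open-chain ether, and the step as drawn is `C[C:8](=[CH2:5])[O:7][CH2:2]/[CH:6]=[CH:4]/C>>C[C:8]([CH2:5][C@@H:4](C)[CH:6]=[CH2:2])=[O:7]`. The step drawn here, read from left to right, is a Claisen-type [3,3]-sigmatropic rearrangement of an allyl vinyl or allyl aryl ether, sulfide or amine.

In the reactant, O7 links two carbon fragments. On one side it is bonded to C8, which carries a methyl group and is joined by a double bond to the terminal methylene carbon C5: this is the vinyl part of the ether. On the other side O7 is bonded to the methylene carbon C2, which is attached to C6. C6 is joined by a double bond to C4, and C4 carries a methyl group: this is the allyl part. The double bond C6-C4 is drawn trans, with C2 and the methyl group on opposite sides.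

The reacting atoms thus run C5, C8, O7, C2, C6, C4 along one chain, and the two ends of that chain, C5 and C4, are unconnected in the reactant. Two of these six atoms bear a methyl group, C8 and C4. C5 and C2 are methylene carbons, each with two hydrogens. C6 and C4 bear one hydrogen each, and O7 bears nothing beyond its two carbons.

Going to the product, one bond forms and one breaks. C5-C4 forms, a new carbon-carbon bond between the methylene end of the vinyl part and the methyl-bearing end of the allyl part. O7-C2 breaks, which parts the oxygen from the allyl part. Along the chain, C8-O7 rises to a double bond, C5-C8 drops to a single bond, C2-C6 rises to a double bond, and C6-C4 drops to a single bond.

The product `[CH2:2]=[CH:6][C@H:4](C)[CH2:5][C:8](C)=[O:7]` is a ketone. C8 is its carbonyl carbon, with O7 as the oxygen and the methyl group still in place. C5 is a methylene link between C8 and C4. C4 is a stereocentre, drawn in one configuration, and carries a hydrogen, its methyl group, C5 and a vinyl group made of C6 and the terminal methylene carbon C2.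

Between these two ends lies the saddle point, where the reacting atoms form a ring of six atoms in the shape of a boat.

A bond's progress is the share made of its change in Wiberg bond order from end to end of the path; the energies, electronic, in the gas phase, at B3LYP-D3(BJ)/def2-SVP, count from the minimum at the reactant end of the path. 29.5 kcal/mol up to the saddle point, -17.5 kcal/mol from end to end of the path. At the saddle point C5-C4 measures 2.41 Å (bond order 0.29) and O7-C2 measures 1.97 Å (bond order 0.39). 44%: so far, on the mean, the two forming and breaking bonds have come at the saddle point; over 2,117 steps of the class, computed alike, the median is 44%, and the middle eight tenths run from 37% to 54%: this step lies inside that span. These steps split at their median reaction energy, -16.3 kcal/mol: the more downhill half has its saddle points at a median of 41%, the other half at 46%: in this class the bonds have come less far at the saddle points of the more downhill steps; this step is of the more downhill half. Over 87 classes computed alike the classes' saddle points lie at a median of 27% in the most downhill third of the classes, by their median reaction energies (-107.9 kcal/mol to -31.5 kcal/mol), of 39% in the middle third and of 51% in the third at the uphill end (-9.5 kcal/mol to +39.7 kcal/mol); this step's class, at -16.3 kcal/mol, stands in the middle third; for related steps textbooks know this direction, the more downhill the earlier the saddle point, as the Hammond postulate. Within 10 points of the median of this step's class: there lie eight of ten or more of its steps, and so much a next step of the class has to allow for; less far the more downhill that next step is.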